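A: Start with the bonds. In `CN(O)[C:2](=O)[C:7](=[O:5])[NH:1]C` the carbonyl carbon C7 sits between the amide nitrogen N1 and the second carbonyl carbon C2. To release carbon monoxide, C2-C7 breaks and N1-C7 breaks. The two ends that C7 held apart are then joined: N1-C2 forms.

B: And the products as drawn?

A: `[C-:7]#[O+:5]` and the urea `C[NH:1][C:2](=O)N(C)O`. The nitrogen that carries the methyl and hydroxy groups stays on C2 throughout. The oxygen O5 stays on C7 and leaves with it.

B: So C7 is squeezed out while N1 moves across to C2. What does the saddle point look like?

A: N1, C2 and C7 make a three-membered ring of reacting atoms there. The C7-O5 bond lies outside that ring.

B: Then the questions. How high is the climb for this extrusion at the level that located the saddle point? And what do the other levels give when they are applied as single points to the same optimised structures?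

A: The conventions come before any energy: the level is B3LYP-D3(BJ)/def2-SVP in the gas phase and the energies are given in electronic energy, unless something else is named; a barrier is counted from the minimum at the reactant end of the path.

B: Good. The barriers, then, with the geometry's own level at the head of the list.

A: For the loss of carbon monoxide from `CNC(=O)C(=O)N(C)O`, with the saddle point and the minima on both sides kept as optimised at B3LYP-D3(BJ)/def2-SVP, the barrier in electronic energy above the minimum at the reactant end of the path in the gas phase comes to 83.5 kcal/mol at B3LYP-D3(BJ)/def2-SVP, 84.4 kcal/mol at B3LYP/def2-SVP and 80.2 kcal/mol at M06-2X/def2-TZVP.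

B: What about the energy of the whole step, from one minimum to the other?

A: The geometry's own level yields a reaction energy in electronic energy between the minima at the two ends of the path at B3LYP-D3(BJ)/def2-SVP in the gas phase that comes to 21.2 kcal/mol. Next in the list stands a reaction energy in electronic energy between the minima at the two ends of the path at B3LYP/def2-SVP//B3LYP-D3(BJ)/def2-SVP in the gas phase that comes to 21.5 kcal/mol. The third entry is a reaction energy in electronic energy between the minima at the two ends of the path at M06-2X/def2-TZVP//B3LYP-D3(BJ)/def2-SVP in the gas phase that comes to 12.3 kcal/mol.

B: Back to the barrier. How does each single point stand against the level of the geometry, in the same order of levels?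

A: Taking away the dispersion term only, in electronic energy in the gas phase, the change from B3LYP-D3(BJ)/def2-SVP to B3LYP/def2-SVP//B3LYP-D3(BJ)/def2-SVP moves the barrier, counted from the minimum at the reactant end of the path, by 1.0 kcal/mol, which counts as about the same.

B: And the remaining level?

A: There, in electronic energy in the gas phase, the change from B3LYP-D3(BJ)/def2-SVP to M06-2X/def2-TZVP//B3LYP-D3(BJ)/def2-SVP lowers the barrier, counted from the minimum at the reactant end of the path, by 3.3 kcal/mol.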